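How high is the barrier in this molecule? Start with the drawing, and take your time over it.

`C[C:4](C)(C)[CH:3]1[CH2:6][CH2:5][N:1]([C:7](n2ncc(C(O)(c3ccccc3)c3ccccc3)n2)=[O:8])[CH2:2][CH2:9]1`

Find the piperidine ring first: C6-C5-N1-C2-C9-C3, with C3 bonded back to C6. The step is a piperidine ring moving out of its chair. That ring carries the whole motion, and every bond stays in place. Behind energies and structures stands OrbMol v2, which is a neural network potential. Now read what hangs on the ring. C5 and C2 flank N1, C6 and C9 flank C3, and those four carbons carry hydrogens alone. C3, opposite N1, holds C4, the central carbon of a tert-butyl group. N1 holds C7, a carbonyl carbon double-bonded to O8. C7 in turn bonds to the middle nitrogen of a triazole ring, and a carbon of that triazole holds a carbinol carbon bearing a hydroxyl group and a pair of phenyl rings. The potential mimics ωB97M-V in def2-TZVPD. The drawing still leaves several matters open, and you can take them in turn.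

Where does C4 stand? In the chair, C4 on C3 is equatorial. What does the ring become? From the chair the ring goes over to a twist-boat. How deep is the folding along the way? At the top the total pucker of the ring comes to 0.60 Å; it is 0.57 Å in the chair and 0.80 Å in the twist-boat. What does N1 do, with its carbonyl attached? In the chair the angle sum at N1 is about 355°, at the top 359°, in the twist-boat about 360°. And how does C7 turn on N1? The twist about N1-C7 (zero when flat) is about 15° at the top.

Now return to your opening question. How high, then? Gas-phase electronic energy is meant, measured from the starting form. You pay a climb of 6.7 kcal/mol to the saddle point. One starting conformer lies behind the barrier. And where does the walk end? Counted from the start, the final form is 2.5 kcal/mol higher. Your energy profile ends with a return barrier of 4.2 kcal/mol. Other ways out of this chair, and the other chair, were not computed.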